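Student: When `C/C(=[S+]\[O-])c1ccccc1` meets `C#CC(F)(F)F`, which way round does the ring close?

Tutor: Put sharply, does the carbon bearing the trifluoromethyl group end up bonded to carbon or to oxygen? Let us label the atoms and look. In `C/[C:6](c1ccccc1)=[S+:4]\[O-:3]`, C6 carries a methyl group and a phenyl group and is double-bonded to S4. S4 has a positive formal charge and is joined to O3, which has a negative formal charge. In `FC(F)(F)[C:5]#[CH:7]`, C5 bears the trifluoromethyl group, C7 bears the hydrogen, and a triple bond joins them. C6 and O3 must each reach one carbon of that triple bond, and there are two ways to pair them.

One pairing is `C/[C:6](c1ccccc1)=[S+:4]\[O-:3].FC(F)(F)[C:5]#[CH:7]>>C[C@@:6]1(c2ccccc2)[S:4][O:3][C:5](C(F)(F)F)=[CH:7]1`. There C6-C7 and O3-C5 form. This puts the substituted carbon at oxygen. The other pairing is `C/[C:6](c1ccccc1)=[S+:4]\[O-:3].FC(F)(F)[C:5]#[CH:7]>>C[C@:6]1(c2ccccc2)[S:4][O:3][CH:7]=[C:5]1C(F)(F)F`. There C6-C5 and O3-C7 form. This puts the substituted carbon at carbon. On each path two bonds form, C6-S4 drops to a single bond and C5-C7 drops to a double bond. Each product has a five-membered ring.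

Two questions are open. How far apart are the new partners at each transition state? And which pairing has the smaller barrier?

Take the substituted carbon at carbon pairing, where the reacting atoms form a ring of five atoms at the saddle point. The optimised structure has C6-C5 at 2.41 Å and O3-C7 at 1.98 Å at the transition state of the substituted carbon at carbon path. The other pairing also has a ring of five reacting atoms, and its saddle point shows C6-C7 at 2.25 Å and O3-C5 at 2.08 Å at the transition state of the substituted carbon at oxygen path.

Now for the height of each saddle point. What follows is electronic energy at ωB97M-V/def2-TZVP on geometries from B3LYP-D3(BJ)/def2-SVP in the gas phase wherever nothing else is named, with each barrier counted from the separated molecules. For these two transition states, from the substituted carbon at carbon path to the substituted carbon at oxygen path the barrier in electronic energy above the separated molecules at ωB97M-V/def2-TZVP//B3LYP-D3(BJ)/def2-SVP in the gas phase goes up by 2.0 kcal/mol, from 17.2 kcal/mol to 19.2 kcal/mol. The substituted carbon at carbon path is favoured over the substituted carbon at oxygen path, of the paths computed.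

How do the two transition states differ? Begin with what we mean by charge. Bond orders are Wiberg bond orders in the IAO basis and charges are IAO charges, at B3LYP-D3(BJ)/def2-SVP. The transition state is early in both paths, and the two paths are about the same in the charge on C6 and the charge on O3, all at the transition state.

Look next at the two carbons of the former triple bond. In the calculation, they appear as C5 with a charge of -0.19 e at the transition state of the substituted carbon at carbon path and C7 with a charge of -0.06 e. The other pairing has C7 with a charge of -0.22 e at the transition state of the substituted carbon at oxygen path and C5 with a charge of -0.02 e.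

The two ring products differ as well: the reaction energy in electronic energy between the separate, relaxed molecules of the two sides at ωB97M-V/def2-TZVP//B3LYP-D3(BJ)/def2-SVP in the gas phase on the substituted carbon at oxygen path, -51.6 kcal/mol, is higher than that on the substituted carbon at carbon path, -54.1 kcal/mol.

Finally, the same two saddle points give a second pair of barriers: the barrier in electronic energy above the separated molecules at B3LYP-D3(BJ)/def2-SVP in the gas phase on the substituted carbon at oxygen path, 10.3 kcal/mol, is higher than that on the substituted carbon at carbon path, 6.7 kcal/mol.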